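How high is the barrier when the aromatic rings of this amide turn past one another? The answer begins with the drawing.

`CN1CCN(c2cc[c:7]([NH:3]C(=O)c3ccc(C#N)o3)[c:9](-[c:11]3[cH:4]ccc[c:8]3[CH3:10])[cH:2]2)CC1`

The moving part is C11-C9, the bond joining the benzene ring that holds the amide to the benzene ring that holds the methyl group. The amide carbonyl leads on to a furan ring with a nitrile, and a methylpiperazine ring sits on the carbon next to C2.

The motion is a turn about the bond linking two aromatic rings, through the flat form.

Around C11-C9, C7 bears a nitrogen substituent, C2 bears a hydrogen, C8 bears a methyl group and C4 bears a hydrogen.

A neural network potential named OrbMol v2 produced the energies and structures.

The forecaster read this as a biaryl with a single real ortho group on each ring, and judged the specified passage the kinder one, since the large groups do not meet there. It saw separate contacts instead, the methyl on C8 pressing on H2 and H4 pressing on N3, each resembling the contact in a single-ortho biaryl. It allowed some relief from opened angles at C9 and C11, bent substituent bonds and a stretched central bond. The amide, it reasoned, could also turn its plane away from its ring and offer H4 a slimmer profile, at some cost in nitrogen conjugation. The distant piperazine and cyanofuran groups were given little say. It therefore pictured a barrier of roughly double a single contact, and a start strongly twisted but short of perpendicular, as some conjugation remained.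

The potential aims to copy ωB97M-V/def2-TZVPD.

The geometry comes first. At the top C8 faces C2 and C4 faces C7.

The passage with C8 facing C7 was not computed.

At the outset the angle between the two ring planes is about 75°, at the top 2°, at the finish about 80°. The guess of 66° for the twist at the start was about 9° too narrow.

On the edge where C8 faces C2, the closest contact at the top is H10···H2 at 1.89 Å. On the edge where C4 faces C7, the closest contact at the top is H4···H3 at 1.99 Å. C11-C9 moves from 1.49 Å at the outset to 1.52 Å at the top and to 1.49 Å at the finish. C7-N3 turns as well on the way.

Gas-phase electronic energy is meant, counted from the starting form, if nothing else is said.

The calculation finds a 20.6 kcal/mol barrier in electronic energy.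

The barrier is that of a single starting conformer.

For the barrier in electronic energy the guess came to 10.5 kcal/mol, 10.1 kcal/mol too low. The same passage carries a free energy barrier of 22.3 kcal/mol at 298 K (Grimme's treatment of low modes).

End minus start is 0.0 kcal/mol in electronic energy, too little to call one the lower. The free energy of the step at 298 K comes to -0.1 kcal/mol.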